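Put yourself where the forecaster stood. You have the structures, you know which bonds change, and you know the level and the medium. What you lack is any number from the calculation. Here is the step as drawn: `CN(C)C(=O)[C:5]1=[C:10](F)[C:4](=[O:1])[C:3](=[O:2])[O:8]1>>CN(C)C(=O)[C:5]([C:10](F)=[C:4]=[O:1])=[O:8].[C-:3]#[O+:2]`

As drawn, from left to right, this step is a loss of carbon monoxide from a furan-2,3-dione to an alpha-oxoketene.

What can you read off the drawing? The reactant holds a five-membered ring. Walk round it. O8 is joined to C5, and C5 carries the dimethylamide group and a double bond to C10. C10 carries the fluorine and is joined to C4, a carbonyl carbon bearing O1. C4 is joined to C3, a second carbonyl carbon bearing O2, and C3 closes the ring back onto O8. Two bonds break, O8-C3 and C3-C4, and these are the two that hold C3 in the ring. C3 leaves with O2 as carbon monoxide. In the open product, O8-C5 rises to a double bond, C10-C5 drops to a single bond, and C4-C10 rises to a double bond; in the carbon monoxide, C3-O2 rises to a triple bond.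

How did the forecaster reason from this? The forecaster argued that a bond between two carbonyl carbons should be weak, so C3-C4 should stretch the furthest. The forecaster thought that O8-C3, an ester-type linkage, should stretch a little less. And how far along the path would the saddle point lie? The forecaster reasoned that carbon monoxide could gain its stabilisation only once both bonds were largely broken. It assumed that the ketene unit would be forming at the same time. The forecaster concluded that the transition state would be central. What about the height of the barrier? The forecaster judged that the step should be accessible on moderate heating and that it should not be facile.

Now turn to the calculation, and begin with the distances. How far does O8-C3 stretch? The optimised structures have an O8-C3 distance of 1.39 Å at the reactant end of the path and an O8-C3 distance of 2.19 Å at the transition state. The forecast of 1.85 Å for O8-C3 was 0.34 Å too short.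

Next comes the bond between the two carbonyl carbons. Along the computed path you find a C3-C4 distance of 1.56 Å at the reactant end of the path and a C3-C4 distance of 2.13 Å at the transition state. The forecast of 1.95 Å for C3-C4 was 0.18 Å too short. The guess that C3-C4 would stretch the furthest does not hold: O8-C3 stretches further.

Now you need energies. Energies are given in electronic energy at ωB97M-V/def2-TZVP//B3LYP-D3(BJ)/def2-SVP in the gas phase and a barrier is counted from the reactant at its lowest located minimum, unless something else is named. What separates the two ends of the step? The calculation gives a 19.3 kcal/mol reaction energy between the separate, relaxed molecules of the two sides, in electronic energy at ωB97M-V/def2-TZVP//B3LYP-D3(BJ)/def2-SVP in the gas phase. And how high is the climb on the way there? The path passes over a 28.7 kcal/mol barrier above the reactant at its lowest located minimum, in electronic energy at ωB97M-V/def2-TZVP//B3LYP-D3(BJ)/def2-SVP in the gas phase. The blind forecast of 33.0 kcal/mol for the barrier in electronic energy above the reactant at its lowest located minimum at ωB97M-V/def2-TZVP//B3LYP-D3(BJ)/def2-SVP in the gas phase was 4.3 kcal/mol too high.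

Go back to the saddle point for a second view of it, this time through the bonding: bond orders are Wiberg bond orders in the IAO basis and charges are IAO charges, at B3LYP-D3(BJ)/def2-SVP. Around the opening ring you find an O8-C5 bond order of 1.63 at the transition state, a C4-C10 bond order of 1.41 and a C10-C5 bond order of 1.17. On the two carbonyl groups you find a C3-O2 bond order of 2.44 and a C4-O1 bond order of 1.98.

What do the atoms at the breaking bonds carry? The departing carbon shows a charge of 0.47 e on C3 at the reactant end of the path and a charge of 0.27 e on C3 at the transition state. Its carbonyl neighbour in the ring shows a charge of 0.27 e on C4 at the reactant end of the path and a charge of 0.40 e on C4 at the transition state. The ring oxygen shows a charge of -0.31 e on O8 at the reactant end of the path and a charge of -0.40 e on O8 at the transition state.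

And how far have the two breaking bonds come? The bond order of C3-C4 at the transition state, 0.32, is larger than that of O8-C3, 0.18. O8-C3 has covered 83% of the way to its product bond order at the transition state, and C3-C4 has covered 64% of the way to its product bond order. The two breaking bonds have made 73% of their change in bond order on average. The blind forecast that the transition state would be central does not hold: the saddle point is late.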